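`FC(F)(F)c1ccc(/[CH:1]=[O+:8]/[BH3-:6])cc1`

C1 carries one hydrogen and an aryl ring with a trifluoromethyl group in the para position, and it is doubly bonded to O8, which also bears B6 with its three hydrogens: `FC(F)(F)c1ccc(/[CH:1]=[O+:8]/[BH3-:6])cc1>>FC(F)(F)c1ccc([CH2:1][O:8][BH2:6])cc1`. O8 has the formal positive charge and B6 the formal negative charge, and the product as drawn is neutral. As drawn, from left to right, this step is a hydride shift from boron to carbon in the Lewis adduct of a borane and a carbonyl compound. The H6-C1 bond forms, the B6-H6 bond breaks, and C1-O8 drops to a single bond.

The forecaster reasoned that the adduct was already activated and polarized. The carbon should be strongly electrophilic, and the hydride should come from a nucleophilic boron anion held in place. The swing of the hydride out of the boron plane would cost some energy, so a barrier should remain. On the product side, a strong carbon-hydrogen bond and a boron-oxygen bond with double-bond character should form. Only a weaker boron-hydrogen bond and the pi part of the carbon-oxygen bond should be lost. The forecaster concluded that the step would be strongly exothermic.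

For what follows, energies are given in electronic energy at ωB97M-V/def2-TZVP//B3LYP-D3(BJ)/def2-SVP in the gas phase, unless something else is named, and a barrier is counted from the reactant at its lowest located minimum. The bare climb to the saddle point comes out as a barrier of 13.5 kcal/mol in electronic energy above the reactant at its lowest located minimum at ωB97M-V/def2-TZVP//B3LYP-D3(BJ)/def2-SVP in the gas phase. The blind forecast of 13.0 kcal/mol for the barrier in electronic energy above the reactant at its lowest located minimum at ωB97M-V/def2-TZVP//B3LYP-D3(BJ)/def2-SVP in the gas phase lies 0.5 kcal/mol under the calculated value and counts as a hit.

The next question is what each kind of energy makes of this saddle point. With zero-point energy the step shows a barrier of 12.5 kcal/mol in electronic energy with zero-point energy above the reactant at its lowest located minimum at ωB97M-V/def2-TZVP//B3LYP-D3(BJ)/def2-SVP in the gas phase. With enthalpy the figure is a barrier of 12.2 kcal/mol in enthalpy above the reactant at its lowest located minimum at ωB97M-V/def2-TZVP//B3LYP-D3(BJ)/def2-SVP in the gas phase. The harmonic treatment brings a barrier of 12.9 kcal/mol in free energy (harmonic, 1 atm) above the reactant at its lowest located minimum at ωB97M-V/def2-TZVP//B3LYP-D3(BJ)/def2-SVP in the gas phase. Treating the low modes after Grimme yields a barrier of 12.9 kcal/mol in free energy (low modes after Grimme, 1 atm) above the reactant at its lowest located minimum at ωB97M-V/def2-TZVP//B3LYP-D3(BJ)/def2-SVP in the gas phase. A standard state fixes the reference concentration of a dissolved species, conventionally a molar concentration in place of a gas pressure, at which its free energy is quoted. On the molar scale the two treatments give a barrier of 12.9 kcal/mol in free energy (harmonic, 1 M) above the reactant at its lowest located minimum at ωB97M-V/def2-TZVP//B3LYP-D3(BJ)/def2-SVP in the gas phase and a barrier of 12.9 kcal/mol in free energy (low modes after Grimme, 1 M) above the reactant at its lowest located minimum at ωB97M-V/def2-TZVP//B3LYP-D3(BJ)/def2-SVP in the gas phase.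

From where is the barrier counted? The step is the rearrangement of one molecule, so there are no two partners to separate. Back in electronic energy, the path has a starting point of its own, and the count from there is a barrier of 13.5 kcal/mol in electronic energy above the minimum at the reactant end of the path at ωB97M-V/def2-TZVP//B3LYP-D3(BJ)/def2-SVP in the gas phase.

Where does the step lead? The path ends with a reaction energy in electronic energy between the minima at the two ends of the path at ωB97M-V/def2-TZVP//B3LYP-D3(BJ)/def2-SVP in the gas phase that comes to -36.1 kcal/mol. The geometry method records a reaction energy in electronic energy between the minima at the two ends of the path at B3LYP-D3(BJ)/def2-SVP in the gas phase that comes to -33.2 kcal/mol. The relaxed molecules show a reaction energy in electronic energy between the separate, relaxed molecules of the two sides at ωB97M-V/def2-TZVP//B3LYP-D3(BJ)/def2-SVP in the gas phase that comes to -36.1 kcal/mol. The blind forecast of -34.0 kcal/mol for the reaction energy in electronic energy between the separate, relaxed molecules of the two sides at ωB97M-V/def2-TZVP//B3LYP-D3(BJ)/def2-SVP in the gas phase lies 2.1 kcal/mol over the calculated value.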